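`C[C:2]1=[C:6](c2ccncc2)[CH2:9][CH:11]=[CH:1][CH2:5]1`

H9-H5 has to be made, and H9-C9 and C5-H5 have to be broken, in the reaction `C[C:2]1=[C:6](c2ccncc2)[CH2:9][CH:11]=[CH:1][CH2:5]1>>C[c:2]1[c:6](-c2ccncc2)[cH:9][cH:11][cH:1][cH:5]1.[H][H]`. The step drawn here, read from left to right, is a loss of dihydrogen from a cyclohexa-1,4-diene to an arene. The reactant is a six-membered carbon ring with a methyl group and a pyridyl group on adjacent ring carbons. C2 bears the methyl group and C6 bears the pyridyl group, which is attached through the pyridine carbon opposite its nitrogen. C6-C2 is one double bond of the diene, and C1-C11 is the other. C9 and C5 are its two methylene carbons, and they stand opposite each other in the ring: C9 is bonded to C6 and C11, and C5 is bonded to C2 and C1. The product side has two separate molecules. One is dihydrogen, made up of H9 from C9 and H5 from C5. The other is a biaryl, in which a benzene ring carries the methyl group on C2 and the pyridyl group on C6, with one hydrogen each on C9 and C5. In that benzene ring, C9-C6, C9-C11, C2-C5 and C5-C1, drawn single in the diene, gain double-bond character. C6-C2 and C1-C11 are ring bonds of the arene. The geometries come from B3LYP-D3(BJ)/def2-SVP and stay the same at both levels; all energies are electronic energies in the gas phase; a reaction energy is the difference between the separate, relaxed molecules of the two sides. At B3LYP-D3(BJ)/def2-SVP this step's reaction energy is -1.0 kcal/mol; at ωB97M-V/def2-TZVP it is 1.7 kcal/mol, a shift of +2.7 kcal/mol; the reaction energy's sign turns between the two levels. In this class, with 117 steps counted, the shift has a median of +2.7 kcal/mol, eight of ten from +2.3 kcal/mol to +3.5 kcal/mol; this step, one of those counted, lies inside that span. On a further step of the class, the estimate of the reaction energy at ωB97M-V/def2-TZVP is the value at B3LYP-D3(BJ)/def2-SVP plus 2.7 kcal/mol, allowing 0.8 kcal/mol (how far that span reaches from its median); that margin is on the change of level alone. On this step -1.0 kcal/mol plus 2.7 kcal/mol gives 1.7 kcal/mol, which is the value computed at ωB97M-V/def2-TZVP to the tenth.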